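The methoxycarbonyl member: `COC(=O)[CH:1]=[N+:8]=[N-:5].c1coc([C:7]#[CH:4])n1>>COC(=O)[C@H:1]1[N:8]=[N:5][C:7](c2ncco2)=[CH:4]1`. The hydrogen member: `[CH2:1]=[N+:8]=[N-:5].c1coc([C:7]#[CH:4])n1>>c1coc([C:7]2=[CH:4][CH2:1][N:8]=[N:5]2)n1`. One class holds both reactions shown: taken from left to right as drawn, either one is a 1,3-dipolar cycloaddition of a diazo compound to an alkyne.

Note to self: the alkyne partner is the same in both reactions, a terminal alkyne with an oxazole ring on C7 and a hydrogen on C4. Each left-hand side pairs it with a diazo compound, a chain of C1, N8 and N5, with a formal plus charge on the central N8 and a formal minus charge on the terminal N5. Each right-hand side is one molecule. Two bonds are new there, C1-C4 and N5-C7, and they close a ring of five atoms holding C1, C4, C7, N5 and N8. C1-N8 drops to a single bond. C4-C7, a triple bond on the left, is a double bond on the right. The two formal charges are gone. No bond is lost outright. The one changed group is on C1: the methoxycarbonyl member has a methoxycarbonyl group there, and the hydrogen member has a hydrogen in its place, beside the hydrogen on C1 that both members share. On both sides of each reaction, that group sits directly on C1, an atom whose bonds change.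

One definition serves both members: right-hand side less left-hand side, taken between the separate, relaxed molecules of the two sides; which member has the lower, that is the more negative, reaction energy is said only for differences above 1.0 kcal/mol; only the level changes; the reaction energies stay electronic and in the gas phase; at neither level is a structure relaxed again: reactants and products stand as optimised at B3LYP-D3(BJ)/def2-SVP. At B3LYP-D3(BJ)/def2-SVP the methoxycarbonyl member shows a reaction energy of -47.4 kcal/mol, the hydrogen member one of -57.3 kcal/mol, so that the hydrogen member lies 9.9 kcal/mol lower. The reaction energies at B3LYP-D3(BJ)/def2-TZVP are -41.9 kcal/mol (the methoxycarbonyl member) and -52.6 kcal/mol (the hydrogen member); the difference comes to 10.7 kcal/mol, and the lower value belongs to the hydrogen member. The hydrogen member's reaction energy less the methoxycarbonyl member's equals the energy of an exchange on paper, in which the hydrogen member's reaction runs forwards and the methoxycarbonyl member's backwards. The methoxycarbonyl member's reaction energy shifts by +5.5 kcal/mol between B3LYP-D3(BJ)/def2-SVP and B3LYP-D3(BJ)/def2-TZVP; the hydrogen member's shifts by +4.7 kcal/mol; the difference between the two changes by 0.8 kcal/mol, from -9.9 kcal/mol to -10.7 kcal/mol. For 329 pairs from 315 reactions of the class, a pair's difference changes by a median of 0.6 kcal/mol, against 5.2 kcal/mol for a reaction energy alone, both as sizes; in eight pairs out of ten the change is 1.2 kcal/mol or less; a lower member is named at B3LYP-D3(BJ)/def2-SVP in 261 pairs; at B3LYP-D3(BJ)/def2-TZVP that member stays lower in 228, gives way in 3, and the call is too close in 30; this pair was itself counted. On a further pair from this class, the difference at B3LYP-D3(BJ)/def2-TZVP can be put equal to the one at B3LYP-D3(BJ)/def2-SVP, a rule that is off by 1.2 kcal/mol or less eight times out of ten; the lower member stays the lower in 228 of 261 pairs that can be ranked; single reaction energies are shifted at least twice as much, 5.2 kcal/mol against 0.6 kcal/mol in the median; whether either level is right in itself, these counts do not say. Carried over unchanged, this pair's difference would be off by 0.8 kcal/mol, within the 1.2 kcal/mol allowed; the hydrogen member stays the lower member, at B3LYP-D3(BJ)/def2-SVP and at B3LYP-D3(BJ)/def2-TZVP.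

How often such an estimate holds was counted on some computed cases of the class; for further cases it may hold less often.

With the geometries unchanged, a better level, ωB97M-V/def2-TZVP, gives reaction energies of -50.2 kcal/mol for the methoxycarbonyl member and -59.9 kcal/mol for the hydrogen member.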